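`N#C[C:1]1=[CH:3]CC[CH:5]=[CH:4]1.O=[N+]([O-])[C:7]#[C:9]C(F)(F)F`

Which number is the barrier of this step, when the calculation gives me so many?

Start with the ring of six reacting atoms at the transition state, C3, C1, C4, C5, C9 and C7, in the step `N#C[C:1]1=[CH:3]CC[CH:5]=[CH:4]1.O=[N+]([O-])[C:7]#[C:9]C(F)(F)F>>N#C[C:1]1=[CH:4][C@H:5]2CC[C@@H:3]1[C:7]([N+](=O)[O-])=[C:9]2C(F)(F)F`. C1 carries the cyano group, C7 the nitro group and C9 the trifluoromethyl group. Two bonds form, C3-C7 and C5-C9. C1-C4 rises to a double bond, while C3-C1 and C4-C5 each drops to a single bond. The triple bond C7-C9 ends as a double bond.

The step drawn here, read from left to right, is a Diels-Alder reaction with an alkyne as the dienophile.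

Your question has three parts. How high is the saddle point? In which kind of energy is that height counted? From which starting point?

Energies are given in electronic energy at ωB97M-V/def2-TZVP//B3LYP-D3(BJ)/def2-SVP in the gas phase, unless something else is named, and a barrier is counted from the separated molecules. On that convention the step has a barrier of 9.5 kcal/mol at ωB97M-V/def2-TZVP//B3LYP-D3(BJ)/def2-SVP in the gas phase, in electronic energy, above the separated molecules. Next comes zero-point energy, which gives a barrier of 10.5 kcal/mol at ωB97M-V/def2-TZVP//B3LYP-D3(BJ)/def2-SVP in the gas phase, in electronic energy with zero-point energy, above the separated molecules. Enthalpy gives a barrier of 10.2 kcal/mol at ωB97M-V/def2-TZVP//B3LYP-D3(BJ)/def2-SVP in the gas phase, in enthalpy, above the separated molecules. At B3LYP-D3(BJ)/def2-SVP in the gas phase, enthalpy in place of electronic energy moves the barrier, counted from the separated molecules, by 0.7 kcal/mol, which counts as about the same.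

Turning to free energy, the saddle point stands at a barrier of 24.2 kcal/mol at ωB97M-V/def2-TZVP//B3LYP-D3(BJ)/def2-SVP in the gas phase, in free energy (harmonic, 1 atm), above the separated molecules. Treating the low modes after Grimme, the calculation arrives at a barrier of 24.9 kcal/mol at ωB97M-V/def2-TZVP//B3LYP-D3(BJ)/def2-SVP in the gas phase, in free energy (low modes after Grimme, 1 atm), above the separated molecules. The standard state says at which fixed reference each dissolved species is counted: a set concentration of every molecule, in place of a set gas pressure. With that change of reference, the harmonic free energy comes to a barrier of 22.3 kcal/mol at ωB97M-V/def2-TZVP//B3LYP-D3(BJ)/def2-SVP in the gas phase, in free energy (harmonic, 1 M), above the separated molecules. The low-mode treatment on the same reference gives a barrier of 23.0 kcal/mol at ωB97M-V/def2-TZVP//B3LYP-D3(BJ)/def2-SVP in the gas phase, in free energy (low modes after Grimme, 1 M), above the separated molecules.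

Every count so far began at the separated molecules. The two partners also form a complex, and this minimum at the reactant end of the path is a starting point of its own. Counted from that complex, the step has a barrier of 14.9 kcal/mol at ωB97M-V/def2-TZVP//B3LYP-D3(BJ)/def2-SVP in the gas phase, in electronic energy, above the complex of the two partners. In free energy, the same start gives a barrier of 17.3 kcal/mol at ωB97M-V/def2-TZVP//B3LYP-D3(BJ)/def2-SVP in the gas phase, in free energy (harmonic, 1 M), above the complex of the two partners. How far apart do the two zeros lie? Counted from the complex of the two partners the barrier in electronic energy at B3LYP-D3(BJ)/def2-SVP in the gas phase is 8.5 kcal/mol higher than counted from the separated molecules. One caution: in a basis of this size each partner borrows the other's basis functions once the two are close, which lowers the complex and the transition state by a few kcal/mol against the separated molecules (basis-set superposition).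

Where does the step lead? Its end is the product `N#C[C:1]1=[CH:4][C@H:5]2CC[C@@H:3]1[C:7]([N+](=O)[O-])=[C:9]2C(F)(F)F`, with C3-C7 and C5-C9 in place. The step has a reaction energy of -65.3 kcal/mol at B3LYP-D3(BJ)/def2-SVP in the gas phase, in electronic energy, between the minima at the two ends of the path. The path shows a reaction energy of -68.2 kcal/mol at ωB97M-V/def2-TZVP//B3LYP-D3(BJ)/def2-SVP in the gas phase, in electronic energy, between the minima at the two ends of the path.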